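The forecaster could see the structures, the bonds that change, the level of theory, the medium and what was asked. What it could not see was any number from the calculation, whether energy, distance or bond order. The step in front of it was `C/[C:1](c1ccc(Br)cc1)=[S+:4]\[O-:9].C[C:6]#[C:7]Br>>C[C@:1]1(c2ccc(Br)cc2)[S:4][O:9][C:7](Br)=[C:6]1C`.

As drawn, from left to right, this step is a 1,3-dipolar cycloaddition of a sulfine (a thiocarbonyl oxide) to an alkyne.

Partner A is `C/[C:1](=[S+:4]\[O-:9])c1ccc(Br)cc1`, which bears C1, S4 and O9, and partner B is `C[C:6]#[C:7]Br`, which bears C6 and C7.

What do the drawings themselves settle? In partner A, C1 carries a methyl group and a bromophenyl ring and is doubly bonded to S4. S4 in turn carries O9, with a formal positive charge on sulfur and a formal negative charge on oxygen. In partner B, C6 carries a methyl group, C7 carries a bromine, and a triple bond joins the two. C1-C6 forms and O9-C7 forms. C1-S4 drops to a single bond, and the product shows a double bond between C6 and C7. The product holds a five-membered ring of C1, S4, O9, C7 and C6.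

How high should the barrier be? The forecaster reasoned that the bromophenyl ring would lose its conjugation with the dipole as C1 pyramidalised. It judged the alkyne a poor partner, since neither the methyl nor the bromine should activate it strongly. It expected the new bond between two fully substituted carbons to cost extra. The forecaster concluded that all three points would raise the barrier above the complex of the two partners.

Which forming bond should be the shorter? The forecaster reasoned that O9 would be the nucleophilic end of the dipole. It thought that the bromine would make C7 the more electrophilic end of the alkyne. It expected O9-C7 to be the shorter bond at the transition state, and it expected C1-C6, between two substituted carbons, to be the longer one.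

Where should the transition state lie? The forecaster reasoned that two sigma bonds gained for two pi bonds would make the ring closure clearly exothermic. It concluded from that closure and from the barrier that the transition state would be central.

Now the climb itself. Unless something else is named, an energy here is an electronic energy at B3LYP-D3(BJ)/def2-TZVP on geometries from B3LYP-D3(BJ)/def2-SVP in the gas phase, and a barrier is counted from the complex of the two partners. For this step the calculation gives a 28.0 kcal/mol barrier in electronic energy above the complex of the two partners at B3LYP-D3(BJ)/def2-TZVP//B3LYP-D3(BJ)/def2-SVP in the gas phase. The blind forecast of 24.0 kcal/mol for the barrier in electronic energy above the complex of the two partners at B3LYP-D3(BJ)/def2-TZVP//B3LYP-D3(BJ)/def2-SVP in the gas phase came out 4.0 kcal/mol too low.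

And the two ends of the path? Between them lies a reaction energy of -34.9 kcal/mol in electronic energy between the minima at the two ends of the path at B3LYP-D3(BJ)/def2-TZVP//B3LYP-D3(BJ)/def2-SVP in the gas phase.

Next comes the geometry of the saddle point, one new bond at a time. At the carbon-carbon contact, the optimised structure has a C1-C6 distance of 2.33 Å at the transition state. The forecast of 2.30 Å for C1-C6 came out 0.03 Å too short, which counts as a hit. On the oxygen side of the ring, the computed structure has an O9-C7 distance of 2.10 Å. The forecast of 2.05 Å for O9-C7 came out 0.05 Å too short, which counts as a hit. The finished ring then has a C1-C6 distance of 1.53 Å at the product end of the path and an O9-C7 distance of 1.35 Å.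

What does the bonding look like at the saddle point? By bond order is meant the Wiberg bond order in the IAO basis, by charge the IAO charge, at B3LYP-D3(BJ)/def2-SVP. The bond order of C1-C6 at the transition state, 0.28, and that of O9-C7, 0.30, are about the same. The bonds already present in the partners stand at a C1-S4 bond order of 1.25 at the transition state, a C6-C7 bond order of 2.40 and an S4-O9 bond order of 1.14.

How is the charge shared out there? Between the two molecules the calculation has a net charge of 0.00 e on partner A at the transition state and a net charge of 0.00 e on partner B at the transition state. At the carbon ends, C1 holds -0.19 e on C1 at the reactant end of the path and -0.11 e on C1 at the transition state, and C6 holds -0.04 e on C6 at the reactant end of the path and -0.09 e on C6 at the transition state.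

Where, then, does the saddle point stand on the path? Along the path the bonds change in one stage. C1-C6 stands at 29% of its change in bond order at the transition state, and O9-C7 stands at 28% of its change in bond order. The two forming bonds have made 28% of their change in bond order on average. The blind forecast that the transition state would be central does not hold: the saddle point is early.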